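In `CS[c:6]1o[cH:9][cH:7][cH:5]1` a methylthio group sits on C6 of the furan ring, beside the ring oxygen, while C9, on the other side of that oxygen, bears hydrogen. The aldehyde `COC(=O)OC[CH:8]=[O:1]` presents C8 and O1, and the carbon next to C8 is a methylene that carries a methoxycarbonyloxy group. The two molecules join as `CS[c:6]1o[cH:9][cH:7][cH:5]1.COC(=O)OC[CH:8]=[O:1]>>COC(=O)OC[C@H:8]1[C@H:9]2O[C@:6](SC)([CH:5]=[CH:7]2)[O:1]1`. C9-C8 and C6-O1 form in this step, and C9, C7, C5, C6, O1 and C8 make up a ring of six atoms at the transition state of each member. In the drawn product, C8-O1 drops to a single bond, C9-C7 drops to a single bond, C5-C6 drops to a single bond, and C7-C5 rises to a double bond. In `COC(=O)OC[C@H:8]1[C@H:9]2O[C@:6](SC)([CH:5]=[CH:7]2)[O:1]1`, C6 holds the methylthio group, the old ring oxygen, O1 and C5, and C9 holds that same oxygen, C7, C8 and hydrogen. A new ring runs through C6, O1, C8, C9 and the old ring oxygen.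

The furan stays the same through the series, and one group on the aldehyde varies. The aldehydes are `COC(=O)OC[CH:8]=[O:1]`, `[O:1]=[CH:8]CF`, `[O:1]=[CH:8]Cc1ccco1`, `[O:1]=[CH:8]Cc1ccoc1` and `[O:1]=[CH:8]CC(F)F`. Each has a methylene on C8, and the varied group stands on that methylene, outside the ring of reacting atoms. By the atom bound to the methylene, the members fall into three sets: oxygen in the methoxycarbonyloxy member, fluorine in the fluoro member, and carbon in the 2-furyl, 3-furyl and difluoromethyl members. The two furyl members carry the same ring, joined through a carbon bonded to the ring oxygen in the 2-furyl member and through a carbon with no bond to that oxygen in the 3-furyl member. The difluoromethyl member has its two fluorine atoms on the carbon bound to the methylene, whereas the fluoro member has its fluorine on the methylene itself.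

How high is the barrier for each of these groups, and does the atom on the methylene leave a mark on it? For the energies, unless something else is named, barriers are counted from the separated molecules and given in electronic energy, in the gas phase, at ωB97M-V/def2-TZVP//B3LYP-D3(BJ)/def2-SVP. Each member's transition state is the exo one; the endo paths are not compared here. The lowest barrier in electronic energy above the separated molecules at ωB97M-V/def2-TZVP//B3LYP-D3(BJ)/def2-SVP in the gas phase in the series is 17.0 kcal/mol, for the fluoro member. The oxygen-bound group comes with an 18.2 kcal/mol barrier in electronic energy above the separated molecules at ωB97M-V/def2-TZVP//B3LYP-D3(BJ)/def2-SVP in the gas phase for the methoxycarbonyloxy member. Among the carbon-bound groups, the furyl ring joined beside its oxygen brings a 19.0 kcal/mol barrier in electronic energy above the separated molecules at ωB97M-V/def2-TZVP//B3LYP-D3(BJ)/def2-SVP in the gas phase for the 2-furyl member. The other two carbon-bound groups stand side by side: the barrier in electronic energy above the separated molecules at ωB97M-V/def2-TZVP//B3LYP-D3(BJ)/def2-SVP in the gas phase for the difluoromethyl member, 18.7 kcal/mol, is lower than that for the 3-furyl member, 20.0 kcal/mol. All five barriers span a range of 3.0 kcal/mol between the lowest and the highest value of the barrier in electronic energy above the separated molecules at ωB97M-V/def2-TZVP//B3LYP-D3(BJ)/def2-SVP in the gas phase in the series.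

Which other quantity changes from member to member along with these barriers? The reaction energy is the next one to ask about. The oxygen-bound group comes with a reaction energy of -1.5 kcal/mol in electronic energy between the separate, relaxed molecules of the two sides at ωB97M-V/def2-TZVP//B3LYP-D3(BJ)/def2-SVP in the gas phase for the methoxycarbonyloxy member. The fluorine-bound group has a reaction energy of -2.8 kcal/mol in electronic energy between the separate, relaxed molecules of the two sides at ωB97M-V/def2-TZVP//B3LYP-D3(BJ)/def2-SVP in the gas phase for the fluoro member. The calculation assigns a reaction energy of -1.8 kcal/mol in electronic energy between the separate, relaxed molecules of the two sides at ωB97M-V/def2-TZVP//B3LYP-D3(BJ)/def2-SVP in the gas phase for the 2-furyl member. Shifting the point of attachment on that ring brings a reaction energy of -1.0 kcal/mol in electronic energy between the separate, relaxed molecules of the two sides at ωB97M-V/def2-TZVP//B3LYP-D3(BJ)/def2-SVP in the gas phase for the 3-furyl member. The last of the carbon-bound groups stands at a reaction energy of -2.1 kcal/mol in electronic energy between the separate, relaxed molecules of the two sides at ωB97M-V/def2-TZVP//B3LYP-D3(BJ)/def2-SVP in the gas phase for the difluoromethyl member.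

The geometry of the saddle point comes next. For what follows, charges are IAO charges and bond orders are Wiberg bond orders in the IAO basis, at B3LYP-D3(BJ)/def2-SVP. The transition state is central in all five members. What are the lengths of the two new bonds in each structure? The oxygen-bound and fluorine-bound groups show C9-C8 at 1.77 Å and C6-O1 at 2.13 Å at the transition state of the methoxycarbonyloxy member and C9-C8 at 1.76 Å and C6-O1 at 2.13 Å at the transition state of the fluoro member. The furyl pair shows C9-C8 at 1.77 Å and C6-O1 at 2.11 Å at the transition state of the 2-furyl member and C9-C8 at 1.77 Å and C6-O1 at 2.12 Å at the transition state of the 3-furyl member. For the remaining group the optimised structure has C9-C8 at 1.78 Å and C6-O1 at 2.15 Å at the transition state of the difluoromethyl member. Within each structure the comparison runs bond against bond: C9-C8 is further along than C6-O1 at the transition state of the methoxycarbonyloxy member, and at the transition state of the fluoro member, C6-O1 is less advanced than C9-C8. For the furyl pair, at the transition state of the 2-furyl member, C9-C8 is further along than C6-O1, and C9-C8 is further along than C6-O1 at the transition state of the 3-furyl member. The fluorine atoms on the carbon bound to the methylene leave the same question open, and here at the transition state of the difluoromethyl member, C9-C8 is further along than C6-O1.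

One atom remains to ask about: what charge does the aldehyde carbon carry at the saddle point? The oxygen-bound and fluorine-bound groups give C8 with a charge of 0.13 e at the transition state of the methoxycarbonyloxy member and C8 with a charge of 0.12 e at the transition state of the fluoro member. The carbon-bound groups give C8 with a charge of 0.14 e at the transition state of the 2-furyl member, C8 with a charge of 0.14 e at the transition state of the 3-furyl member and C8 with a charge of 0.13 e at the transition state of the difluoromethyl member.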